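`O=c1o[c:8](C(F)(F)F)[cH:1][cH:7][cH:9]1.FC(F)(F)[C:4]#[CH:6]`

What happens to the barrier of this cycloaddition when the group on the alkyne carbon C4 is a methylthio group in place of a trifluoromethyl group?

Let us start with the drawing, before any energy comes in. The trifluoromethyl member, as drawn, is `O=c1o[c:8](C(F)(F)F)[cH:1][cH:7][cH:9]1.FC(F)(F)[C:4]#[CH:6]>>O=C1O[C@:8]2(C(F)(F)F)[CH:1]=[CH:7][C@H:9]1[C:4](C(F)(F)F)=[CH:6]2`. The ring partner `O=c1[cH:9][cH:7][cH:1][c:8](C(F)(F)F)o1` is a six-membered ring with one oxygen in it and a carbonyl group. Its C8 bears a trifluoromethyl group and the ring oxygen, while C9 stands next to the carbonyl carbon. The alkyne `[CH:6]#[C:4]C(F)(F)F` has a hydrogen on C6 and a trifluoromethyl group on C4. The methylthio member keeps the same ring and takes `[CH:6]#[C:4]SC`, with the sulfur on C4. Two bonds form, C9-C4 and C8-C6. The group that varies therefore sits directly on an atom that gains a bond.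

From the structures the forecaster reasoned that the carbonyl and the group on C8 would drain the ring of electrons. That ring should then want a partner that gives electrons. It reasoned that the sulfur lone pair would push electrons into the alkyne and make C6 nucleophilic. The forecaster thought that C6 would then meet C8 as the most electrophilic ring carbon. The trifluoromethyl alkyne was expected to be depleted of electrons as well. The forecaster judged that two depleted partners would find no charge complementarity. The forecaster concluded that the methylthio member would have the lower barrier and guessed a figure for the gap.

For the energies, the level is ωB97M-V/def2-TZVP//B3LYP-D3(BJ)/def2-SVP in the gas phase and the energies are given in electronic energy, unless something else is named; a barrier is counted from the separated molecules. As to the direction, the blind forecast that the methylthio member would have the lower barrier does not hold: the barrier in electronic energy above the separated molecules at ωB97M-V/def2-TZVP//B3LYP-D3(BJ)/def2-SVP in the gas phase for the methylthio member, 21.9 kcal/mol, is higher than that for the trifluoromethyl member, 19.7 kcal/mol. On the size of the gap, the blind forecast of 4.0 kcal/mol for the gap by which the methylthio member would lie below the other, both barriers taken in electronic energy above the separated molecules at ωB97M-V/def2-TZVP//B3LYP-D3(BJ)/def2-SVP in the gas phase, came out 6.2 kcal/mol too large. Read from one member to the other, the barrier in electronic energy above the separated molecules at ωB97M-V/def2-TZVP//B3LYP-D3(BJ)/def2-SVP in the gas phase of the methylthio member lies 2.2 kcal/mol above that of the trifluoromethyl member. Beside these barriers stands another pair, and the barrier in electronic energy above the separated molecules at B3LYP-D3(BJ)/def2-SVP in the gas phase for the trifluoromethyl member, 15.1 kcal/mol, and that for the methylthio member, 14.4 kcal/mol, are about the same.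

Now look inside the two transition states, and note that bond orders are Wiberg bond orders in the IAO basis, at B3LYP-D3(BJ)/def2-SVP. Begin at C4, the atom with the varied group, and its new bond to C9. The share of its change in bond order that C9-C4 has made at the transition state of the trifluoromethyl member, 30%, is larger than that at the transition state of the methylthio member, 13%. The other forming bond is C8-C6. The share of its change in bond order that C8-C6 has made at the transition state of the methylthio member, 51%, is larger than that at the transition state of the trifluoromethyl member, 32%. Within each member, C8-C6 and C9-C4 are about equally far along at the transition state of the trifluoromethyl member, and at the transition state of the methylthio member, C9-C4 is less advanced than C8-C6. For the two bonds as a pair, the mean share of their change in bond order that the two forming bonds have made at the transition state of the trifluoromethyl member, 31%, and that at the transition state of the methylthio member, 32%, are about the same. How evenly do they move? The synchronicity at the transition state of the trifluoromethyl member, 0.97, is larger than that at the transition state of the methylthio member, 0.41. Where on the path do these structures stand? The transition state is early in both members. And where does the step end? The reaction energy in electronic energy between the separate, relaxed molecules of the two sides at ωB97M-V/def2-TZVP//B3LYP-D3(BJ)/def2-SVP in the gas phase for the methylthio member, -44.8 kcal/mol, is higher than that for the trifluoromethyl member, -47.4 kcal/mol.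

Does the share that C8-C6 has made go along with the barrier in this pair?

In this pair the lower barrier in electronic energy above the separated molecules at ωB97M-V/def2-TZVP//B3LYP-D3(BJ)/def2-SVP in the gas phase goes with the smaller share of its change in bond order that C8-C6 has made at the transition state.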